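`N[C:3](=[O:2])[C@@H:5]1[NH:9][CH2:6]1`

Notes to self on the aziridine carboxamide rearrangement. Bond list up front: O2-C6 forms, C3-C5 breaks, C6-N9 breaks. That is one bond made and two given up in a single step.

Starting structure is `N[C:3](=[O:2])[C@@H:5]1[NH:9][CH2:6]1`. A three-membered ring holds C5, N9 and C6, and the amide carbon C3 hangs off C5 with O2 double-bonded to it. The end structure is `[H]/[N:9]=[CH:5]/[CH2:6][O+:2]=[C-:3]N`. Reading the two drawings side by side: C6 leaves N9 and picks up O2, so the small ring is gone. C5 lets go of C3 and keeps N9, and C5-N9 rises to a double bond. What was the amide carbon ends up drawn with a formal negative charge, next to an oxygen drawn with a formal positive charge, and it keeps its amino group. C5 and C6 stay bonded throughout, so the product is an open chain running from N9 through C5 and C6 to O2 and C3. The reacting atoms O2, C3, C5, C6 and N9 form a ring of five atoms at the transition state.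

Questions I want answered as I walk along the path. Do the three bonds change in one go, or one after another? Where on the path does the transition state sit? How high is the top, and what is left of the energy at the product end?

Two conventions so I do not trip later: by bond order is meant the Wiberg bond order in the IAO basis, and what follows is electronic energy at B3LYP-D3(BJ)/def2-SVP in the gas phase wherever nothing else is named, with each barrier counted from the minimum at the reactant end of the path.

Location of the top comes next: the transition state comes at 37% of the stretch of the path in which the bonds change. As for the height, the calculation finds a barrier of 80.7 kcal/mol in electronic energy above the minimum at the reactant end of the path at B3LYP-D3(BJ)/def2-SVP in the gas phase. A single-point check on the same geometry yields a barrier of 80.3 kcal/mol in electronic energy above the minimum at the reactant end of the path at ωB97M-V/def2-TZVP//B3LYP-D3(BJ)/def2-SVP in the gas phase.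

Now a look at the molecule just past the top. The things to check are whether C6 already belongs to O2, what remains between C6 and N9, and whether C3 is still held by C5. Here, 49% into the stretch of the path in which the bonds change, the electronic energy at B3LYP-D3(BJ)/def2-SVP in the gas phase stands at 74.8 kcal/mol above the minimum at the reactant end of the path; O2-C6 is 1.56 Å long (bond order 0.82), C3-C5 is 1.58 Å long (0.81), C6-N9 is 2.49 Å long (0.08).

That raises the sequence question for the carbon-carbon bond. On this, along the path C3-C5 lags behind O2-C6. Against the ring bond, along the path C3-C5 lags behind C6-N9. About the overall form, the path runs in two stages through a single transition state, with no minimum between them.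

What remains to look at is the product end. The thing to watch there is the C3-C5 distance with its bond order, next to the two bonds at C6. At the close, 100% into the stretch of the path in which the bonds change, the electronic energy at B3LYP-D3(BJ)/def2-SVP in the gas phase stands at 54.9 kcal/mol above the minimum at the reactant end of the path; O2-C6 is 1.44 Å long (bond order 0.91), C3-C5 is 2.27 Å long (0.13), C6-N9 is 2.42 Å long (0.03).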